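Bonds to make and break, from the drawing: `C[C:1]#[N+:6][CH2-:4].COC[C:5]#[N:2]>>COC[C:5]1=[N:2][CH2:4][N:6]=[C:1]1C`. As drawn, from left to right, this step is a 1,3-dipolar cycloaddition of a nitrile ylide to a cyano group. Two bonds form: C1-C5 and C4-N2, and none is drawn as breaking outright. In the ylide, N6 stands between C1 and C4 and bears the positive charge. C1 carries a methyl group and shares a triple bond with N6, and C4 is a methylene end with the negative charge. In the nitrile, C5 is triple-bonded to N2 and carries a methoxymethyl group, and N2 is terminal. C5-N2 is drawn as a double bond in the product, and the triple bond of the ylide is drawn double there as well. The product is a neutral five-membered ring, and C4 in it is a methylene between two nitrogens. The zero of every barrier is the separated molecules; every barrier here is an electronic energy at B3LYP-D3(BJ)/def2-SVP; every structure stays as optimised in the gas phase; a solvent model changes the energy alone. For this step the calculation gives a barrier of 2.2 kcal/mol in the gas phase and of 3.4 kcal/mol in a conductor-like polarizable continuum model of acetonitrile; the shift with the change of medium is +1.2 kcal/mol. Across the 34 steps counted in this class, the median shift of the barrier is +2.0 kcal/mol; eight of ten lie between +0.4 kcal/mol and +3.8 kcal/mol; this step belongs to those counted and lies within that span. When a further step of the class is taken up, the barrier in the conductor-like model of acetonitrile is estimated as the one in the gas phase plus 2.0 kcal/mol; the margin on that is 1.8 kcal/mol (so far does the span reach from its median); the margin speaks of the shift alone and leaves open whether the continuum model is right; the margin of this class is larger than half of its median shift (1.8 kcal/mol against 2.0 kcal/mol): in eight of ten counted steps the barrier shifts the same way, by +0.4 kcal/mol at one end and +3.8 kcal/mol at the other, so the class gives the direction and not the size. Worked through for this step, 2.2 kcal/mol plus 2.0 kcal/mol equals 4.2 kcal/mol, and the calculation in the conductor-like model of acetonitrile has 3.4 kcal/mol; the gap, 0.8 kcal/mol, lies inside the margin; without the 2.0 kcal/mol of the rule the gap is 1.2 kcal/mol.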